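A forecaster working blind could see the structures, the bonds that change, the level and the medium; it could see no number from the calculation. The step as drawn is `O=[S:7]1(=O)[CH2:8][CH:5]=[CH:1][CH:3]=[C:4](C2CC2)[CH2:9]1>>O=[S:7]=O.C1CC1[C:4](/[CH:3]=[CH:1]\[CH:5]=[CH2:8])=[CH2:9]`. As drawn, from left to right, this step is a cheletropic loss of sulfur dioxide from a 2,7-dihydrothiepine 1,1-dioxide to a hexa-1,3,5-triene whose middle double bond is cis along the chain. The reactant has a seven-membered ring. S7 carries two oxygens and is bonded to the methylene carbons C8 and C9. Between these two carbons lies a diene, and C4 bears the cyclopropyl group. C8-S7 and C9-S7 break, and S7 leaves with its two oxygens. C8-C5, C1-C3 and C4-C9 each rise to a double bond, while C5-C1 and C3-C4 each drop to a single bond.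

The forecaster reasoned that both carbon-sulfur bonds would break in a single event. From the structures one would expect a stable closed-shell molecule to leave. The forecaster argued that the extra conjugation gained should lower the barrier relative to the five-membered analogue. The forecaster judged the height of the barrier from that comparison. The forecaster thought that the cyclopropyl group on C4 would act as a mild donor toward the developing pi system at C9. The forecaster inferred that C9-S7 should run slightly ahead of C8-S7. Both bonds should stretch strongly at the transition state, with the one at C9 expected to go a little further. The forecaster pictured the carbon skeleton as only partly flattened toward the triene at that point. The forecaster concluded that bond breaking would be advanced and the product geometry unreached, and it reasoned that the transition state should be central.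

Energies come first among the numbers: the level is B3LYP-D3(BJ)/def2-SVP in the gas phase and the energies are given in electronic energy, unless something else is named; a barrier is counted from the minimum at the reactant end of the path. How high is the climb out of the reactant minimum? The calculation gives a barrier of 31.0 kcal/mol in electronic energy above the minimum at the reactant end of the path at ωB97X-D/def2-SVP//B3LYP-D3(BJ)/def2-SVP in the gas phase. Next comes a barrier of 29.4 kcal/mol in electronic energy above the minimum at the reactant end of the path at PBE0-D3(BJ)/def2-SVP//B3LYP-D3(BJ)/def2-SVP in the gas phase. Then comes a barrier of 21.1 kcal/mol in electronic energy above the minimum at the reactant end of the path at B3LYP/6-31G(d)//B3LYP-D3(BJ)/def2-SVP in the gas phase. Finally stands a barrier of 20.8 kcal/mol in electronic energy above the minimum at the reactant end of the path at B3LYP-D3(BJ)/def2-SVP in the gas phase. The blind forecast of 29.0 kcal/mol for the barrier in electronic energy above the minimum at the reactant end of the path at B3LYP-D3(BJ)/def2-SVP in the gas phase came out 8.2 kcal/mol too high. Going from the gas phase to the SMD (solvation model based on density) continuum model of acetonitrile at B3LYP-D3(BJ)/def2-SVP, in electronic energy, moves the barrier, counted from the reactant at its lowest located minimum, by 0.5 kcal/mol, which counts as about the same.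

How far have the carbon-sulfur bonds stretched at the saddle point? The path opens with a C8-S7 distance of 1.84 Å at the reactant end of the path and a C9-S7 distance of 1.84 Å. The saddle point itself carries a single imaginary frequency of 237i cm-1. Its geometry has a C8-S7 distance of 2.57 Å at the transition state; the forecast of 2.30 Å for C8-S7 came out 0.27 Å too short. At the other methylene carbon the optimised structure has a C9-S7 distance of 2.19 Å; the forecast of 2.45 Å for C9-S7 came out 0.26 Å too long.

What remains is the look of the saddle point in terms of bonding. Charges are IAO charges and bond orders are Wiberg bond orders in the IAO basis. The sulfur atom starts with a charge of 1.91 e on S7 at the reactant end of the path and then has a charge of 1.46 e on S7 at the transition state. The two bonds to sulfur stand at C8-S7 with a bond order of 0.17 and C9-S7 with a bond order of 0.38. The carbon chain holds C8-C5 with a bond order of 1.62, C1-C3 with a bond order of 1.55 and C4-C9 with a bond order of 1.37. Beside these stand C5-C1 with a bond order of 1.28 and C3-C4 with a bond order of 1.29. C8-S7 has made 77% of its change in bond order, and C9-S7 has made 51% of its change in bond order. The forecast that C9-S7 would run slightly ahead does not hold: C8-S7 leads. The two breaking bonds have made 64% of their change in bond order on average. The blind forecast that the transition state would be central does not hold: the transition state is late.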